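Here is your step, `C[C:6]#[N+:5][CH2-:1].C[N:2]=[CH2:9]>>C[C:6]1=[N:5][CH2:1][N:2](C)[CH2:9]1`, and you start with what the drawing tells you. In the first molecule, C6 carries a methyl group and is triple-bonded to N5, which bears the formal positive charge. The next atom along, C1, is a methylene end with the formal negative charge. In the second molecule, N2 carries a methyl group and is double-bonded to C9, a methylene end.

Which bonds must change? C6-C9 forms, and C1-N2 is a new bond as well. C9-N2 drops to a single bond, and C6-N5 drops to a double bond. In the product the methyl groups still sit on C6 and N2. The product is a five-membered ring.

The step drawn here, read from left to right, is a 1,3-dipolar cycloaddition of a nitrile ylide to an imine.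

So what is open? How high is the saddle point on the way to that ring? And when somebody quotes you "the barrier", from which starting point are they counting, and with which method?

One convention comes first: barriers are counted from the separated molecules; unless something else is named they are given in electronic energy, in the gas phase, at ωB97M-V/def2-TZVP//B3LYP-D3(BJ)/def2-SVP. In the calculation, the step has a barrier in electronic energy above the separated molecules at ωB97M-V/def2-TZVP//B3LYP-D3(BJ)/def2-SVP in the gas phase that comes to 5.3 kcal/mol.

Now, where does the count begin? Two partners can start apart, or they can start from the complex that they form. Move the zero, and the same saddle point carries a barrier in electronic energy above the complex of the two partners at ωB97M-V/def2-TZVP//B3LYP-D3(BJ)/def2-SVP in the gas phase that comes to 9.1 kcal/mol. How far apart do the two zeros lie at the level of the geometries? Counted from the complex of the two partners the barrier in electronic energy at B3LYP-D3(BJ)/def2-SVP in the gas phase is 5.1 kcal/mol higher than counted from the separated molecules. Keep basis-set superposition in mind: with a double-zeta basis, partners that sit close use each other's basis functions, so the complex and the saddle point both come out a few kcal/mol too low relative to the separated molecules.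

Next, hold the geometries fixed and change the level alone. What does each level give? On the geometries optimised at B3LYP-D3(BJ)/def2-SVP, the saddle point's and those of the minima on both sides, the barrier in electronic energy above the separated molecules in the gas phase comes to 2.8 kcal/mol at B3LYP-D3(BJ)/def2-SVP, 7.3 kcal/mol at B3LYP/6-31G(d), 5.5 kcal/mol at M06-2X/def2-TZVP and 5.3 kcal/mol at ωB97M-V/def2-TZVP. And what does each shift come to, measured against the geometry's own level? Set against B3LYP-D3(BJ)/def2-SVP, B3LYP/6-31G(d)//B3LYP-D3(BJ)/def2-SVP raises the barrier, counted from the separated molecules, by 4.5 kcal/mol, both in electronic energy in the gas phase. In the same way, set against B3LYP-D3(BJ)/def2-SVP, M06-2X/def2-TZVP//B3LYP-D3(BJ)/def2-SVP raises the barrier, counted from the separated molecules, by 2.7 kcal/mol, both in electronic energy in the gas phase.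

Last, the surroundings: how far does a continuum solvent move the barrier? Going from the gas phase to a conductor-like polarizable continuum model of acetonitrile at B3LYP-D3(BJ)/def2-SVP, in electronic energy, raises the barrier, counted from the separated molecules, by 1.1 kcal/mol, and going from the gas phase to the SMD (solvation model based on density) continuum model of acetonitrile at B3LYP-D3(BJ)/def2-SVP, in electronic energy, moves the barrier, counted from the separated molecules, by 0.8 kcal/mol, which counts as about the same. Now the second solvent, with the same two models. Going from the gas phase to a conductor-like polarizable continuum model of toluene at B3LYP-D3(BJ)/def2-SVP, in electronic energy, moves the barrier, counted from the separated molecules, by 0.6 kcal/mol, which counts as about the same, and going from the gas phase to the SMD (solvation model based on density) continuum model of toluene at B3LYP-D3(BJ)/def2-SVP, in electronic energy, moves the barrier, counted from the separated molecules, by 0.4 kcal/mol, which counts as about the same.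

Where does the step lead, then? The step has a -59.4 kcal/mol reaction energy in electronic energy between the minima at the two ends of the path at B3LYP-D3(BJ)/def2-SVP in the gas phase. The path shows a -66.1 kcal/mol reaction energy in electronic energy between the minima at the two ends of the path at ωB97M-V/def2-TZVP//B3LYP-D3(BJ)/def2-SVP in the gas phase.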